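As drawn, `C[N+:3](=[CH2:2])[CH-:8]/[CH:6]=[C:9](/c1ccc(Cl)cc1)[CH3:1]>>C[N:3]([CH3:2])/[CH:8]=[CH:6]\[C:9](c1ccc(Cl)cc1)=[CH2:1]` places a methylene group, C2, on the positively charged N3, and a methyl group, C1, on C9, which also bears a para-chlorophenyl group. The step drawn here, read from left to right, is a [1,6] shift of hydrogen from a methyl group, cis to the dipole on the far carbon of the vinyl group, to the methylene end of a vinyl azomethine ylide, giving an N-methyl-1-aminodiene. On the left stands one molecule, the ylide `[CH2:2]=[N+:3](C)[CH-:8]/[CH:6]=[C:9](\[CH3:1])c1ccc(Cl)cc1`, with a formal plus charge on N3 and a formal minus charge on C8, and a carbon chain running from C8 through C6 to C9, where C9-C6 is the double bond. On the right stands one molecule as well, the diene `[CH2:1]=[C:9](/[CH:6]=[CH:8]\[N:3](C)[CH3:2])c1ccc(Cl)cc1`, which carries no formal charge. The hydrogen H1 is the atom that changes partners: the H1-C1 bond breaks and the H1-C2 bond forms. C2 thereby becomes a second methyl group on N3, and C1 becomes a methylene end on C9. In the drawn bonds, N3-C2 drops to a single bond and C1-C9 rises to a double bond. Along the chain, C9-C6 drops to a single bond and C6-C8 rises to a double bond, which makes C1, C9, C6 and C8 the four carbons of the diene. On the new C6-C8 double bond the drawing places N3 and C9 cis.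

The class is one in which one molecule becomes another; both reaction energies are differences between the reactant and the product, each at its lowest located minimum, product side less reactant side; everything here is at B3LYP-D3(BJ)/def2-SVP in the gas phase, the geometries and harmonic frequencies too; 298.15 K, every species an ideal gas at 1 atm; the entropy term means minus the temperature times the entropy of the product side less that of the reactant side, so lost entropy shows as a plus. This step's reaction energy: -18.3 kcal/mol in electronic energy, -16.4 kcal/mol in free energy; the correction is +1.9 kcal/mol. +1.5 kcal/mol is the entropy term by itself: with the count of molecules unchanged, translation carries over and rotation nearly so; the remaining +0.4 kcal/mol of the correction comes from zero-point energy and thermal enthalpy. Class aside, over 17,607 computed steps in which one molecule becomes another, none larger than 26 non-hydrogen atoms, +0.1 kcal/mol is the median correction, and from -1.6 kcal/mol to +3.1 kcal/mol lie four in five; a step of an unknown class can go by the rule by the count of molecules: its electronic reaction energy alone, with a margin of 3.0 kcal/mol. In this one class 127 steps are counted: median correction +1.4 kcal/mol, four fifths of them between +0.3 kcal/mol and +2.5 kcal/mol; the step told here stands inside that range. For a further step of the class: add 1.4 kcal/mol to its electronic reaction energy to obtain the one in free energy; margin 1.1 kcal/mol (how far that range reaches from its median: at least four in five of the counted steps stay within that margin); the two margins come from how far the corrections scatter; the error of the level itself is in neither; this class's margin exceeds half of its median correction (1.1 kcal/mol against 1.4 kcal/mol): four in five counted steps are corrected the same way, by anything from +0.3 kcal/mol to +2.5 kcal/mol, so the class's rule gives the sign rather than the amount. Here the rule by the count of molecules leaves -18.3 kcal/mol as it stands, and the calculation gives -16.4 kcal/mol: a gap of 1.9 kcal/mol, inside that rule's margin of 3.0 kcal/mol. Worked with the class's median, -18.3 kcal/mol plus 1.4 kcal/mol comes to -16.9 kcal/mol, which lies 0.5 kcal/mol from the computed -16.4 kcal/mol, inside the class's margin of 1.1 kcal/mol; of the two the class's rule lands nearer.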